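`C[C:7]#[N+:3][N-:2][C:1](c1ccccc1Cl)=[C:9](C)[CH3:10]`

The bond to be made is H10-C7 and the bond to be broken is H10-C10 in the reaction `C[C:7]#[N+:3][N-:2][C:1](c1ccccc1Cl)=[C:9](C)[CH3:10]>>C/[CH:7]=[N:3]/[N:2]=[C:1](/c1ccccc1Cl)[C:9](C)=[CH2:10]`. As drawn, from left to right, this step is a [1,6] shift of hydrogen from a methyl group, cis to the dipole on the far carbon of the vinyl group, to the nitrile carbon of an N-vinyl nitrile imine, giving an azine. This shift is one of two rival steps of this nitrile imine, and this calculation does not show it to beat the other, ring closure to a 4H-pyrazole. In the nitrile imine, C7 carries a methyl group and no hydrogen, and a triple bond joins it to N3, which bears a formal positive charge. N3 is singly bonded to N2, which bears a formal negative charge. N2 is singly bonded to C1, which carries an ortho-chlorophenyl group and is joined by a double bond to C9. C9 carries two methyl groups; C10 is the carbon of one of them, and H10 is one of its three hydrogens. Counted along the bonds from C10, the chain runs through C9, C1, N2 and N3 to C7, six atoms in all. H10 passes from C10 to C7, and in the azine C7 carries the former H10 and its methyl group. C10 becomes a methylene end as C10-C9 rises to a double bond. C9-C1 drops to a single bond, and C1-N2 rises to a double bond. N3-C7, triple in the reactant, is drawn double in the product. In the azine, N2 and N3 stand between the double bonds C1-N2 and N3-C7, and neither nitrogen bears a formal charge. C9 in the product is bonded to C1, C10 and its remaining methyl group. The barriers told here are electronic energies, all at B3LYP-D3(BJ)/def2-SVP; every barrier is taken from the reactant at its lowest located minimum; the structures are the gas-phase ones throughout, and a solvent model is laid on them in single-point calculations. For this step the calculation gives a barrier of 24.1 kcal/mol in the gas phase and of 23.7 kcal/mol in a conductor-like polarizable continuum model of toluene; the shift with the change of medium is -0.4 kcal/mol. With 99 steps of this class counted, the shifts centre on a median of -0.3 kcal/mol, with eight of ten inside -0.5 kcal/mol to -0.1 kcal/mol; this step, itself counted, lies within that span. With a further step of the class in view, the class's rule gives that step's barrier in the conductor-like model of toluene as the one in the gas phase less 0.3 kcal/mol; the margin on that is 0.2 kcal/mol, the farthest that the span runs from its median; what the margin covers is the shift's spread among the counted steps, not a model's error; the margin of this class is larger than half of its median shift (0.2 kcal/mol against 0.3 kcal/mol): in eight of ten counted steps the barrier shifts the same way, by -0.5 kcal/mol at one end and -0.1 kcal/mol at the other, so the class gives the direction and not the size. Worked through for this step, 24.1 kcal/mol less 0.3 kcal/mol equals 23.8 kcal/mol, beside 23.7 kcal/mol computed in the conductor-like model of toluene; the two lie 0.1 kcal/mol apart, inside the margin; without the 0.3 kcal/mol of the rule the gap is 0.4 kcal/mol.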